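`C[C:4]#[N+:8][S-:2].C[C:3](C)=[CH:5]C=O`

Start with what hangs on the reacting atoms. C4 carries a methyl group and is bonded to N8, which carries S2 at the end of the chain, with the formal positive charge on N8 and the negative one on S2. On the other partner, C3 carries two methyl groups, and C5 carries one hydrogen and the aldehyde group.

The step as drawn is `C[C:4]#[N+:8][S-:2].C[C:3](C)=[CH:5]C=O>>C[C:4]1=[N:8][S:2][C:3](C)(C)[C@H:5]1C=O`. Two bonds form, C4-C5 and S2-C3. C4-N8 drops to a double bond and C5-C3 drops to a single bond. The product is a five-membered ring that keeps the aldehyde group.

As drawn, from left to right, this step is a 1,3-dipolar cycloaddition of a nitrile sulfide to an alkene.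

The forecaster reasoned that this dipole was high in energy and weakly stabilized, which should keep the barrier down. It expected the two methyl groups on C3 to add cost and the aldehyde group to help only moderately. The forecaster reasoned that swapping two pi bonds for two new single bonds would release a great deal of energy, but it thought the new quaternary carbon and the lost conjugation would take back some of that.

One saddle point can be quoted as several barriers, so the convention comes first. Throughout, energies are given in electronic energy at ωB97M-V/def2-TZVP//B3LYP-D3(BJ)/def2-SVP in the gas phase, unless something else is named, and a barrier is counted from the separated molecules.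

The calculation finds a barrier in electronic energy above the separated molecules at ωB97M-V/def2-TZVP//B3LYP-D3(BJ)/def2-SVP in the gas phase that comes to 6.1 kcal/mol. The blind forecast of 15.0 kcal/mol for the barrier in electronic energy above the separated molecules at ωB97M-V/def2-TZVP//B3LYP-D3(BJ)/def2-SVP in the gas phase was 8.9 kcal/mol too high.

Now the other kinds of energy, one at a time. Zero-point energy is the vibrational energy that a molecule keeps even at absolute zero. Including it, the saddle point stands at a barrier in electronic energy with zero-point energy above the separated molecules at ωB97M-V/def2-TZVP//B3LYP-D3(BJ)/def2-SVP in the gas phase that comes to 7.3 kcal/mol. Enthalpy comes next, as a barrier in enthalpy above the separated molecules at ωB97M-V/def2-TZVP//B3LYP-D3(BJ)/def2-SVP in the gas phase that comes to 6.5 kcal/mol. The free energy follows with a barrier in free energy (harmonic, 1 atm) above the separated molecules at ωB97M-V/def2-TZVP//B3LYP-D3(BJ)/def2-SVP in the gas phase that comes to 19.8 kcal/mol. Treating the low modes separately, the step has a barrier in free energy (low modes after Grimme, 1 atm) above the separated molecules at ωB97M-V/def2-TZVP//B3LYP-D3(BJ)/def2-SVP in the gas phase that comes to 20.1 kcal/mol. A change of standard state gives a barrier in free energy (harmonic, 1 M) above the separated molecules at ωB97M-V/def2-TZVP//B3LYP-D3(BJ)/def2-SVP in the gas phase that comes to 17.9 kcal/mol. The same change with the low modes treated gives a barrier in free energy (low modes after Grimme, 1 M) above the separated molecules at ωB97M-V/def2-TZVP//B3LYP-D3(BJ)/def2-SVP in the gas phase that comes to 18.2 kcal/mol.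

The other question is where the count starts. The two partners also form a complex, and the path begins from that minimum. Starting there, the calculation has a barrier in electronic energy above the complex of the two partners at ωB97M-V/def2-TZVP//B3LYP-D3(BJ)/def2-SVP in the gas phase that comes to 16.2 kcal/mol. The matching figure with treated low modes is a barrier in free energy (low modes after Grimme, 1 atm) above the complex of the two partners at ωB97M-V/def2-TZVP//B3LYP-D3(BJ)/def2-SVP in the gas phase that comes to 18.3 kcal/mol. Counted from the complex of the two partners the barrier in electronic energy at B3LYP-D3(BJ)/def2-SVP in the gas phase is 11.3 kcal/mol higher than counted from the separated molecules. The depth of the complex is no sharp number here: in a double-zeta basis close partners borrow each other's basis functions, and that lowers both the complex and the transition state by a few kcal/mol against the separated molecules.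

Last comes where the step leads. The step has a -45.4 kcal/mol reaction energy in electronic energy between the separate, relaxed molecules of the two sides at ωB97M-V/def2-TZVP//B3LYP-D3(BJ)/def2-SVP in the gas phase. The blind forecast of -40.0 kcal/mol for the reaction energy in electronic energy between the separate, relaxed molecules of the two sides at ωB97M-V/def2-TZVP//B3LYP-D3(BJ)/def2-SVP in the gas phase was 5.4 kcal/mol too high. The path has a -35.3 kcal/mol reaction energy in electronic energy between the minima at the two ends of the path at ωB97M-V/def2-TZVP//B3LYP-D3(BJ)/def2-SVP in the gas phase. The same path has a -24.6 kcal/mol reaction energy in electronic energy between the minima at the two ends of the path at B3LYP-D3(BJ)/def2-SVP in the gas phase.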